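The first thought on seeing this reaction goes to the nitro group: `Fc1ccc([C:5]([CH:2]=[CH2:9])=[CH2:6])cc1.O=[N+]([O-])[CH:3]=[CH2:1]>>O=[N+]([O-])[C@H:3]1[CH2:6][C:5](c2ccc(F)cc2)=[CH:2][CH2:9][CH2:1]1`.

As drawn, from left to right, this step is a Diels-Alder reaction.

Partner A is `[CH2:9]=[CH:2][C:5](=[CH2:6])c1ccc(F)cc1`, which bears C2, C5, C6 and C9, and partner B is `[CH2:1]=[CH:3][N+](=O)[O-]`, which bears C1 and C3.

The nitro group sits on C3, and C5 carries the fluorophenyl ring. Two bonds form, C9-C1 and C6-C3, and they close a six-membered ring. In the product C2-C5 rises to a double bond, while C9-C2, C5-C6 and C1-C3 each drop to a single bond.

The forecaster reasoned that the nitro group would make partner B the electron-poor side. It expected the aryl ring to help partner A act as the electron-rich side. The forecaster reasoned that C1 would be the electrophilic carbon because attack there would put negative character on C3 beside the nitro group. It thought C6 would be the better donor end of partner A. The drawn pairing joins C6 to C3. The forecaster judged that this pairing would be the less favourable one. It expected C9-C1 to be the tighter of the two forming bonds since that bond would involve the electrophilic carbon. The forecaster reasoned that the pairing would push the barrier up and that the aryl ring would bring it down somewhat. The forecaster reasoned that so strong an acceptor should bring the transition state early, with both forming bonds still long. The forecaster guessed a barrier and a length for each forming bond.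

Now the optimised structure. The calculation locates a saddle point with a single imaginary frequency of 444i cm-1, and along the path the bonds change in one stage. What are the distances across the two new links? One of them stands at a C9-C1 distance of 2.15 Å at the transition state. The forecast of 2.15 Å for C9-C1 is exactly the calculated value and counts as a hit. The other comes to a C6-C3 distance of 2.41 Å. The forecast of 2.52 Å for C6-C3 is 0.11 Å longer than the calculated value and counts as a hit. The finished ring has a C9-C1 distance of 1.54 Å at the product end of the path and a C6-C3 distance of 1.55 Å.

How far along are the bonds at that saddle point? For this question, by bond order is meant the Wiberg bond order in the IAO basis, by charge the IAO charge, at B3LYP-D3(BJ)/def2-SVP. The two new links carry C9-C1 with a bond order of 0.39 at the transition state and C6-C3 with a bond order of 0.26. Put as progress, C9-C1 has covered 39% of the way to its product bond order, and C6-C3 has covered 26% of the way to its product bond order. On average the two forming bonds stand at 33% of their change in bond order. The pair shows a synchronicity of 0.80 at the transition state. On the position along the path: the blind forecast that the transition state would be early holds: the transition state is early.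

The old framework of partner A at the same point has C2-C5 with a bond order of 1.29 at the transition state, C9-C2 with a bond order of 1.51 and C5-C6 with a bond order of 1.53. In partner B the calculation has C1-C3 with a bond order of 1.49.

What passes between the two molecules at that point? Here partner A has given up 0.13 e of charge at the transition state, and partner B has taken up 0.13 e of charge at the transition state. The frontier orbitals of the separate partners give a view of the same pair. The calculation places the HOMO of partner A at -6.3 eV at B3LYP-D3(BJ)/def2-SVP and the LUMO of partner B at -2.7 eV at B3LYP-D3(BJ)/def2-SVP. The gap from the HOMO of partner A to the LUMO of partner B at B3LYP-D3(BJ)/def2-SVP, 3.6 eV, is smaller than the gap from the HOMO of partner B to the LUMO of partner A at B3LYP-D3(BJ)/def2-SVP, 6.9 eV.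

What does it cost to reach the saddle point? Turning to the energies, the level is ωB97M-V/def2-TZVP//B3LYP-D3(BJ)/def2-SVP in the gas phase, the energies are given in electronic energy and a barrier is counted from the separated molecules, unless something else is named. This step's numbers are for its exo transition state, which lies above the endo one. Bending the diene part into shape takes 15.3 kcal/mol of electronic energy to distort partner A into its transition-state shape at B3LYP-D3(BJ)/def2-SVP in the gas phase. The nitro partner needs 8.8 kcal/mol of electronic energy to distort partner B into its transition-state shape at B3LYP-D3(BJ)/def2-SVP in the gas phase. Against these costs stands an electronic interaction energy of -17.1 kcal/mol between the two distorted partners at the transition state at B3LYP-D3(BJ)/def2-SVP in the gas phase.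

The step as drawn ends with a reaction energy that comes to -52.2 kcal/mol between the separate, relaxed molecules of the two sides, in electronic energy at ωB97M-V/def2-TZVP//B3LYP-D3(BJ)/def2-SVP in the gas phase.

That leaves the height of the climb. A first figure is a 7.1 kcal/mol barrier above the separated molecules, in electronic energy at B3LYP-D3(BJ)/def2-SVP in the gas phase. The main figure of the calculation is a 14.5 kcal/mol barrier above the separated molecules, in electronic energy at ωB97M-V/def2-TZVP//B3LYP-D3(BJ)/def2-SVP in the gas phase. The blind forecast of 16.5 kcal/mol for the barrier in electronic energy above the separated molecules at ωB97M-V/def2-TZVP//B3LYP-D3(BJ)/def2-SVP in the gas phase lies 2.0 kcal/mol over the calculated value and counts as a hit.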